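What strikes the eye first in `F[C:3]([CH:10]=[C:2]=[O:4])=[O:9].C1C[C:7](=[O:6])C1>>F[C:3]1=[CH:10][C:2](=[O:4])[O:6][C:7]2(CCC2)[O:9]1`? To the forecaster, the central ketene carbon C2 was the most electrophilic site in the system. The step drawn here, read from left to right, is a [4+2] cycloaddition of an alpha-oxoketene with a carbonyl compound to a 1,3-dioxin-4-one. Partner A is `[O:4]=[C:2]=[CH:10][C:3](=[O:9])F`, which bears C2, C3, O4, O9 and C10, and partner B is `[O:6]=[C:7]1CCC1`, which bears O6 and C7. Read along partner A and the atoms run O9, C3, C10, C2, with the fluorine on C3 and O4 on C2. Partner B brings its carbonyl, C7 and O6, on a four-membered ring. Two bonds form, O9-C7 and C2-O6. The product holds a new six-membered ring with two ring oxygens, and that ring shares one carbon with the four-membered ring. As drawn, C3-C10 rises to a double bond, while O9-C3, C10-C2 and C7-O6 each drop to a single bond.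

The forecaster reasoned that the fluorine on C3 would withdraw still more electron density from this part of partner A. O6 should be the nucleophilic end of the ketone, and it should attack C2 first. The forecaster expected C2-O6 to be short at the transition state. The forecaster thought O9-C7 would lag because C7 would have to pyramidalize. A ketone carbonyl would also be a poor electrophile, and that should keep O9-C7 long. The forecaster argued that a ketone would react less readily than an aldehyde. The fluorine on partner A and the relief of the four-membered ring should make up part of that. The cost of organizing two partners into a cyclic array would have to be paid as well. The forecaster judged that these points would give one figure for the free-energy barrier. The forecaster concluded that one short bond and one long bond would average out to a transition state in the central region.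

Now for what the calculation has to say. Before any figure, a word on the energies: what follows is free energy (low modes after Grimme, 1 M) at ωB97M-V/def2-TZVP on geometries from B3LYP-D3(BJ)/def2-SVP in the gas phase wherever nothing else is named, with each barrier counted from the complex of the two partners. A synthetic chemist asks about the height of the step before anything else. The computed step has a barrier in free energy (low modes after Grimme, 1 M) above the complex of the two partners at ωB97M-V/def2-TZVP//B3LYP-D3(BJ)/def2-SVP in the gas phase that comes to 13.0 kcal/mol. The blind forecast of 20.0 kcal/mol for the barrier in free energy (low modes after Grimme, 1 M) above the complex of the two partners at ωB97M-V/def2-TZVP//B3LYP-D3(BJ)/def2-SVP in the gas phase came out 7.0 kcal/mol too high. Where the step ends up comes next, and the calculation has a -3.5 kcal/mol reaction energy in free energy (low modes after Grimme, 1 M) between the minima at the two ends of the path at ωB97M-V/def2-TZVP//B3LYP-D3(BJ)/def2-SVP in the gas phase.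

Where does the effort go at the saddle point? Bending each partner into shape has a price: the electronic distortion energy of partner A at B3LYP-D3(BJ)/def2-SVP in the gas phase, 24.4 kcal/mol, is larger than that of partner B, 5.6 kcal/mol. The contact between them brings an electronic interaction energy of -30.9 kcal/mol between the two distorted partners at the transition state at B3LYP-D3(BJ)/def2-SVP in the gas phase.

Now the two new bonds, the ones a chemist draws with arrows. The saddle point has a C2-O6 distance of 1.69 Å at the transition state. The forecast of 1.80 Å for C2-O6 came out 0.11 Å too long, which counts as a hit. At the other end of partner A, the optimised structure shows an O9-C7 distance of 2.15 Å. The forecast of 2.20 Å for O9-C7 came out 0.05 Å too long, which counts as a hit. For comparison with the finished product, the calculation has a C2-O6 distance of 1.39 Å at the product end of the path and an O9-C7 distance of 1.45 Å.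

Lengths alone leave open how much bonding is there. A note on the measures used from here on: the bond orders are of Wiberg's kind, in the IAO basis and the charges are IAO charges, at B3LYP-D3(BJ)/def2-SVP. Along the chain of partner A, the transition state has C3-C10 with a bond order of 1.27 at the transition state, O9-C3 with a bond order of 1.58 and C10-C2 with a bond order of 1.34. Nearby, the calculation has C7-O6 with a bond order of 1.53 and O4-C2 with a bond order of 1.92.

Electrons are on the move as well: partner B has given up 0.27 e of charge at the transition state, and partner A has taken up 0.27 e of charge at the transition state. O6 carries a charge of -0.40 e on O6 at the reactant end of the path and then a charge of -0.30 e on O6 at the transition state. C2 has a charge of 0.52 e on C2 at the reactant end of the path, then a charge of 0.48 e on C2 at the transition state. O9 shows a charge of -0.44 e on O9 at the reactant end of the path and then a charge of -0.47 e on O9 at the transition state. C7 shows a charge of 0.40 e on C7 at the reactant end of the path, then a charge of 0.44 e on C7 at the transition state.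

That leaves how far the two new bonds have come. The transition state has C2-O6 with a bond order of 0.51 and O9-C7 with a bond order of 0.19. C2-O6 stands at 53% of its change in bond order, and O9-C7 stands at 21% of its change in bond order. On average the two forming bonds stand at 37% of their change in bond order. The blind forecast that the transition state would be central does not hold: the saddle point is early.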